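The ring in which the bonds change holds five reacting atoms at the saddle point of `CC(C)/[CH:8]=[S+:6]/[O-:9].Fc1ccccc1[C:7]#[CH:3]>>CC(C)[C@H:8]1[S:6][O:9][CH:3]=[C:7]1c1ccccc1F`: C8, S6 and O9 from one molecule, C7 and C3 from the other.

The step drawn here, read from left to right, is a 1,3-dipolar cycloaddition of a sulfine (a thiocarbonyl oxide) to an alkyne.

What is the sulfine? In `CC(C)/[CH:8]=[S+:6]/[O-:9]`, C8 bears an isopropyl group and one hydrogen and is joined to S6 by a double bond. S6 carries a formal positive charge and a single bond to O9, and O9 carries a formal negative charge. The chain of three atoms has C8 and O9 as its ends.

What is the alkyne? In `Fc1ccccc1[C:7]#[CH:3]`, C7 and C3 share a triple bond. C3 is the terminal carbon and bears one hydrogen. C7 bears a phenyl ring with a fluorine atom on the ring carbon next to the one joined to C7.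

Which bonds change, and between which atoms? Two bonds form, each from one end of the sulfine chain to one alkyne carbon. C8-C7 forms, joining the sulfine carbon to the aryl-bearing alkyne carbon. O9-C3 forms, joining the oxygen to the terminal alkyne carbon. C8-S6 drops to a single bond. C7-C3 drops to a double bond.

What is new in the product? The molecule `CC(C)[C@H:8]1[S:6][O:9][CH:3]=[C:7]1c1ccccc1F` holds a five-membered ring closed by the two new bonds, with sulfur and oxygen side by side in it and with no formal charge on either. C8 is now a stereocentre, bearing the isopropyl group and its hydrogen. C7 and C3 carry the double bond of the ring, C7 with the fluorophenyl group and C3 with its hydrogen.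

Counted from the separated molecules; in this class two molecules meet at the saddle point; all at B3LYP-D3(BJ)/def2-SVP, geometries and harmonic frequencies too, as ideal gases at 298.15 K and 1 atm each.

The Gibbs free energy of activation is the electronic barrier plus the changes in zero-point energy and thermal enthalpy, plus the entropy term, which is minus the temperature times the change in entropy.

The barrier goes from 8.9 kcal/mol in electronic energy to 22.7 kcal/mol in free energy: by +13.8 kcal/mol.

Two molecules become one unit at the saddle point, so free motion turns into vibration: the entropy term alone comes to +13.3 kcal/mol.

Four in five of 615 counted reactions of the class show a correction from +12.6 kcal/mol to +15.3 kcal/mol, median +13.8 kcal/mol; here it lies inside that range.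

Adding 13.8 kcal/mol to the electronic barrier of each of these reactions gave the one in free energy to within 1.5 kcal/mol in at least four cases in five: the margin to keep.

Here: 22.7 kcal/mol by the sum, 22.7 kcal/mol by the calculation: 0.0 kcal/mol apart, inside the margin. A basis as small as def2-SVP describes oxidised sulfur poorly. On the same geometries the more reliable ωB97M-V/def2-TZVP gives this step an electronic barrier of 20.7 kcal/mol.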